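`COC[C:3](COC)=[O+:8][BH3-:7]`

H7-C3 and B7-H7 are the two bonds to look for in this reaction: `COC[C:3](COC)=[O+:8][BH3-:7]>>COC[CH:3](COC)[O:8][BH2:7]`.

As drawn, from left to right, this step is a hydride shift from boron to carbon in the Lewis adduct of a borane and a carbonyl compound.

What stands on the left? The reactant `COC[C:3](COC)=[O+:8][BH3-:7]` is a single molecule in which O8 bears a positive formal charge and B7 a negative one. B7 carries three hydrogens, and H7 is one of them. C3 carries two methoxymethyl groups and, as drawn, has no hydrogen on it.

What stands on the right? The product `COC[CH:3](COC)[O:8][BH2:7]` is again a single molecule. Neither O8 nor B7 bears a formal charge here. B7 carries two hydrogens, and C3 carries one.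

Which bonds differ between the two drawings? H7-C3 is the new bond, and B7-H7 is lost. C3-O8, drawn double in the reactant, drops to a single bond in the product. The step takes place within one molecule, with no second reactant and no second product in the drawing.

The geometries, the harmonic frequencies and the energies all come from one level, B3LYP-D3(BJ)/def2-SVP in the gas phase; the class is one in which one molecule becomes another; both reaction energies are differences between the reactant and the product, each at its lowest located minimum, product side less reactant side; 298.15 K, every species an ideal gas at 1 atm. This step's reaction energy: -35.9 kcal/mol in electronic energy, -33.2 kcal/mol in free energy; the correction is +2.7 kcal/mol. The entropy term alone comes to +0.2 kcal/mol: as many molecules leave as entered, and what changes is mostly vibration; zero-point energy and thermal enthalpy make up the other +2.5 kcal/mol of the correction. Leaving the class aside and counting all 14,077 computed steps in which one molecule becomes another, none larger than 26 non-hydrogen atoms, the corrections have their median at 0.0 kcal/mol; -1.7 kcal/mol to +2.8 kcal/mol holds four in five; for any such step of a class not counted here the electronic reaction energy stands as the estimate; margin 2.8 kcal/mol. The 253 steps counted for this class have their median correction at +2.8 kcal/mol, and four in five of the corrections lie between +1.7 kcal/mol and +3.7 kcal/mol; this step lies inside that range. To estimate the reaction energy in free energy of a further step of this class, add 2.8 kcal/mol to its electronic reaction energy and allow 1.1 kcal/mol (how far that range reaches from its median); such a margin covers the correction alone and says nothing of how accurate either reaction energy is. Here the rule by the count of molecules leaves -35.9 kcal/mol as it stands, and the calculation gives -33.2 kcal/mol: a gap of 2.7 kcal/mol, inside that rule's margin of 2.8 kcal/mol. By the class's rule the estimate is -35.9 kcal/mol plus 2.8 kcal/mol, or -33.1 kcal/mol: a gap of 0.1 kcal/mol to the computed -33.2 kcal/mol, inside that rule's margin of 1.1 kcal/mol; here the class's rule comes nearer.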